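How far can the median of a class stand in for one of its members? Such a question is best put to a single case, and the case has to be read before a number is brought in.

The reaction is `[H]/N=[CH:2]/[CH:6](C)/[C:1](N)=[CH:9]\C>>[H]/N=[CH:2]/[CH:9](C)/[C:1](N)=[CH:6]/C`. What can be read off the drawings? The reactant `[H]/N=[CH:2]/[CH:6](C)/[C:1](N)=[CH:9]\C` has the imine carbon C2 bonded to C6, which bears a methyl group. C6 is bonded to C1, the carbon with the amino group, and C1 is drawn with a double bond to C9. In the product `[H]/N=[CH:2]/[CH:9](C)/[C:1](N)=[CH:6]/C` the imine carbon sits on C9 instead. C2-C9 forms. C6-C2 breaks. In the drawings C6-C1 rises to a double bond, and C1-C9 drops to a single bond. The imine carbon thus moves from one end of a three-carbon unit to the other, and the reacting atoms C2, C6, C1 and C9 form a ring of four atoms at the transition state. Reactant and product differ in the drawing by the arrangement about the carbon-carbon double bond.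

What has to be fixed before an energy can be named? The convention: the level is ωB97M-V/def2-TZVP//B3LYP-D3(BJ)/def2-SVP in the gas phase and the energies are given in electronic energy, unless something else is named; a barrier is counted from the minimum at the reactant end of the path. How high is the climb for this migration? For this reaction the calculation finds a 68.5 kcal/mol barrier in electronic energy above the minimum at the reactant end of the path at ωB97M-V/def2-TZVP//B3LYP-D3(BJ)/def2-SVP in the gas phase. And what lies at the other end? The path closes with a reaction energy of -3.5 kcal/mol in electronic energy between the minima at the two ends of the path at ωB97M-V/def2-TZVP//B3LYP-D3(BJ)/def2-SVP in the gas phase.

Now the class. What makes it one class, and over which reactions is it counted?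

The class is defined by the bonds that form, break and change their bond order (C2-C9 forms, C6-C2 breaks, and C6-C1 and C1-C9 change their bond order), by one reactant molecule and by the RGD1 data set, computed anew at B3LYP-D3(BJ)/def2-SVP; nothing else is shared by rule. The numbers of the class are counted over 55 of the reactions of this class from the RGD1 data set that we have computed anew, each with a path of our own that joins its two ends.

Where does its middle lie? The card has a median barrier of the class of 66.0 kcal/mol in electronic energy above the minimum at the reactant end of the path. How is the bottom of the spread placed? There stands a 10th-percentile barrier of the class of 47.8 kcal/mol.

What does the card say for this reaction when the reaction itself is withheld? Here the class card's estimate of 65.7 kcal/mol for the barrier in electronic energy above the minimum at the reactant end of the path at ωB97M-V/def2-TZVP//B3LYP-D3(BJ)/def2-SVP in the gas phase, made without this reaction, came out 2.8 kcal/mol too low. How does such an estimate do over the counted reactions? The test gives a mean absolute error of 13.1 kcal/mol for the card's own estimate of the barrier in electronic energy (the median of the other members), each member left out in turn. How often does it come close? In that same test, for 7% of the members the left-out estimate lies within two kcal/mol of the calculated barrier.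

Can the card also place the atoms at the saddle point? For the breaking bond it has a median C6-C2 length of 1.94 Å at the transition states of the class, between a 10th-percentile C6-C2 length of 1.76 Å and a 90th-percentile C6-C2 length of 2.33 Å. What follows for the forming bond of this reaction? For that bond, the class card's estimate of 1.98 Å for C2-C9 at the transition state, made without this reaction, came out 0.15 Å too long. And for the breaking one? There, the class card's estimate of 1.96 Å for C6-C2 at the transition state, made without this reaction, came out 0.11 Å too long. Where along the path does the saddle point lie? In the calculation, the saddle point is central. How do the two lengths stand to one another in the optimised structure? At this reaction's own saddle point, C2-C9 at the transition state, 1.83 Å, and C6-C2, 1.85 Å, are about the same.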